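`[Br-:7].CC(C)[CH2:3][N+:2](C)(C)C`

Question: how does bromide displace trimethylamine from the isobutyltrimethylammonium cation, where along the path does the transition state lie, and how high is the barrier?

Two bonds have to change. Br7-C3 forms, and C3-N2 breaks. The reactants are the anion `[Br-:7]` and the cation `CC(C)[CH2:3][N+:2](C)(C)C`. In the cation, C3 is a methylene carbon. It is bonded on one side to the carbon that carries two methyl groups and on the other side to N2, the nitrogen with the formal positive charge and three methyl groups of its own. The products are `CC(C)[CH2:3][Br:7]` and `C[N:2](C)C`, both drawn without formal charge, so the two charges of the reactants cancel in this step. C3 keeps its two hydrogens and its carbon neighbour throughout; only its fourth partner is exchanged.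

The structures leave three things open. Does the exchange at C3 pass through an intermediate, or is there one passage only? Where in that passage does the transition state come? How high is the barrier?

On the shape of the passage, the path has a single stage.

Two conventions are needed to follow the atoms along it. For the bonds, charges are IAO charges and bond orders are Wiberg bond orders in the IAO basis. For the energies, the level is B3LYP-D3(BJ)/ma-def2-SVP (with p functions on hydrogen) in a conductor-like polarizable continuum model of acetonitrile and the energies are given in electronic energy, unless something else is named; a barrier is counted from the complex of the two partners; the geometries were optimised in that medium too.

The walk starts at the reactant end, and the things to look at there are the distance from Br7 to C3 and the state of the bond from C3 to N2. In the calculation, at 4% of the stretch of the path in which the bonds change the electronic energy at B3LYP-D3(BJ)/ma-def2-SVP (with p functions on hydrogen) in a conductor-like polarizable continuum model of acetonitrile is 15.0 kcal/mol above the complex of the two partners, with Br7-C3 at 2.99 Å (bond order 0.04), C3-N2 at 1.68 Å (0.83).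

What to look at next is each changing bond taken by itself, and the place at which it stands midway between its two ends. For the new bond, Br7-C3 reaches half of its change at 59% of the stretch of the path in which the bonds change. For the bond to nitrogen, C3-N2 reaches half of its change at 43% of that stretch.

Now the top of the profile has to be located. According to the computed path, the transition state comes at 60% of that stretch. The same two distances and bond orders at C3 are the quantities to read at that place: at 60% of the stretch of the path in which the bonds change the electronic energy at B3LYP-D3(BJ)/ma-def2-SVP (with p functions on hydrogen) in a conductor-like polarizable continuum model of acetonitrile is 36.4 kcal/mol above the complex of the two partners, with Br7-C3 at 2.48 Å (bond order 0.49), C3-N2 at 2.34 Å (0.27). As to the character of this saddle point, judged by how far the bond changes have come, the transition state is late.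

That leaves the height. The path's own level yields a 36.4 kcal/mol barrier in electronic energy above the complex of the two partners at B3LYP-D3(BJ)/ma-def2-SVP (with p functions on hydrogen) in a conductor-like polarizable continuum model of acetonitrile. A single-point energy on the same geometries yields a 40.9 kcal/mol barrier in electronic energy above the complex of the two partners at ωB97M-V/def2-TZVP//B3LYP-D3(BJ)/ma-def2-SVP (with p functions on hydrogen) in a conductor-like polarizable continuum model of acetonitrile.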